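`CC(=O)c1ccc([C:2]#[N+:6][S-:9])cc1.C[C:5]#[C:3]Br`

Let us begin with what stands on the board. C2 carries an aryl ring with an acetyl group on it, N6 sits next to C2 with a formal positive charge, and S9 sits at the end of the chain with a formal negative charge. On the other molecule, C3 bears a bromine and C5 bears a methyl group. Written out in full, we have `CC(=O)c1ccc([C:2]#[N+:6][S-:9])cc1.C[C:5]#[C:3]Br>>CC(=O)c1ccc(-[c:2]2[n:6][s:9][c:5](C)[c:3]2Br)cc1`.

The step drawn here, read from left to right, is a 1,3-dipolar cycloaddition of a nitrile sulfide to an alkyne.

We must form two bonds, C2-C3 and S9-C5. The product as drawn holds a five-membered ring.

What should we anticipate from these structures alone? The forecaster reasoned that the sulfur end was a soft nucleophile that paired well with the alkyne carbon. It thought the acetyl group should help the interaction with the alkyne. The forecaster expected the bending of the linear dipole and the linear alkyne to be the main cost of the barrier. For the overall energy, the forecaster reasoned that two pi bonds were traded for two sigma bonds. It expected a downhill step, because an unstable dipole would be consumed and a new aromatic ring would form.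

Before we write any number on the board, we agree that the level is ωB97M-V/def2-TZVP//B3LYP-D3(BJ)/def2-SVP in the gas phase and the energies are given in electronic energy, unless something else is named; a barrier is counted from the separated molecules. The calculation gives a barrier of 12.5 kcal/mol in electronic energy above the separated molecules at ωB97M-V/def2-TZVP//B3LYP-D3(BJ)/def2-SVP in the gas phase. The blind forecast of 13.0 kcal/mol for the barrier in electronic energy above the separated molecules at ωB97M-V/def2-TZVP//B3LYP-D3(BJ)/def2-SVP in the gas phase lies 0.5 kcal/mol over the calculated value and counts as a hit.

Now we walk along the kinds of energy. The first rung is a barrier of 13.0 kcal/mol in electronic energy with zero-point energy above the separated molecules at ωB97M-V/def2-TZVP//B3LYP-D3(BJ)/def2-SVP in the gas phase. The next rung is a barrier of 12.8 kcal/mol in enthalpy above the separated molecules at ωB97M-V/def2-TZVP//B3LYP-D3(BJ)/def2-SVP in the gas phase. Then we reach a barrier of 23.3 kcal/mol in free energy (harmonic, 1 atm) above the separated molecules at ωB97M-V/def2-TZVP//B3LYP-D3(BJ)/def2-SVP in the gas phase. Treating the low modes separately, we write a barrier of 25.0 kcal/mol in free energy (low modes after Grimme, 1 atm) above the separated molecules at ωB97M-V/def2-TZVP//B3LYP-D3(BJ)/def2-SVP in the gas phase.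

A standard state says at which pressure or concentration the free energy of each molecule is counted: for a dissolved substance that is the unit molar concentration, for a gas a fixed pressure. On the molar footing, the harmonic treatment gives a barrier of 21.4 kcal/mol in free energy (harmonic, 1 M) above the separated molecules at ωB97M-V/def2-TZVP//B3LYP-D3(BJ)/def2-SVP in the gas phase. The low-mode treatment there gives a barrier of 23.1 kcal/mol in free energy (low modes after Grimme, 1 M) above the separated molecules at ωB97M-V/def2-TZVP//B3LYP-D3(BJ)/def2-SVP in the gas phase.

Now we keep the geometries and change the level. On the geometries optimised at B3LYP-D3(BJ)/def2-SVP, the saddle point's and those of the minima on both sides, the barrier in electronic energy above the separated molecules in the gas phase comes to 9.3 kcal/mol at B3LYP-D3(BJ)/def2-SVP, 9.2 kcal/mol at B3LYP-D3(BJ)/6-31G(d), 13.9 kcal/mol at M06-2X/6-31G(d) and 12.5 kcal/mol at ωB97M-V/def2-TZVP. Against the geometry's own level, going from B3LYP-D3(BJ)/def2-SVP to B3LYP-D3(BJ)/6-31G(d)//B3LYP-D3(BJ)/def2-SVP, in electronic energy in the gas phase, moves the barrier, counted from the separated molecules, by 0.1 kcal/mol, which counts as about the same. Then the second comparison: going from B3LYP-D3(BJ)/def2-SVP to M06-2X/6-31G(d)//B3LYP-D3(BJ)/def2-SVP, in electronic energy in the gas phase, raises the barrier, counted from the separated molecules, by 4.6 kcal/mol.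

Going from the gas phase to a conductor-like polarizable continuum model of acetonitrile at B3LYP-D3(BJ)/def2-SVP, in electronic energy, raises the barrier, counted from the separated molecules, by 2.3 kcal/mol, and going from the gas phase to the SMD (solvation model based on density) continuum model of acetonitrile at B3LYP-D3(BJ)/def2-SVP, in electronic energy, raises the barrier, counted from the separated molecules, by 2.8 kcal/mol. Then the other solvent: going from the gas phase to a conductor-like polarizable continuum model of toluene at B3LYP-D3(BJ)/def2-SVP, in electronic energy, raises the barrier, counted from the separated molecules, by 1.1 kcal/mol, and going from the gas phase to the SMD (solvation model based on density) continuum model of toluene at B3LYP-D3(BJ)/def2-SVP, in electronic energy, raises the barrier, counted from the separated molecules, by 2.3 kcal/mol.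

Where does the step lead? The path has a reaction energy of -83.4 kcal/mol in electronic energy between the minima at the two ends of the path at ωB97M-V/def2-TZVP//B3LYP-D3(BJ)/def2-SVP in the gas phase. The geometry's own level has a reaction energy of -73.7 kcal/mol in electronic energy between the minima at the two ends of the path at B3LYP-D3(BJ)/def2-SVP in the gas phase. The separated molecules have a reaction energy of -89.8 kcal/mol in electronic energy between the separate, relaxed molecules of the two sides at ωB97M-V/def2-TZVP//B3LYP-D3(BJ)/def2-SVP in the gas phase. The blind forecast of -58.0 kcal/mol for the reaction energy in electronic energy between the separate, relaxed molecules of the two sides at ωB97M-V/def2-TZVP//B3LYP-D3(BJ)/def2-SVP in the gas phase lies 31.8 kcal/mol over the calculated value.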